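Bonds to account for in `[CH:2]#[CH:3].COCO[BH:4]OCOC>>COCO[B:4](OCOC)[CH:2]=[CH2:3]`: C2-B4 and C3-H4 have to form, and B4-H4 has to break. Two new bonds, one lost.

Going through the partners one at a time. The alkyne `[CH:2]#[CH:3]` has two carbons, C2 and C3, joined by a triple bond, and each carbon carries one hydrogen of its own. The borane `COCO[BH:4]OCOC` has B4 carrying H4 and two oxygen atoms, and each oxygen leads on into a methoxymethyl chain. In `[CH2:3]=[CH:2][B:4](OCOC)OCOC` the two carbons are joined by a double bond, B4 stands on C2 with both its oxygens in place, and the former H4 stands on C3, which now carries two hydrogens. So B4 and H4 part company, and each ends on a different carbon of the alkyne. The four atoms in play are C2, C3, B4 and H4. The link C2-C3 is drawn triple on the left and double on the right.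

The step drawn here, read from left to right, is a hydroboration of an alkyne by a free monomeric borane, boron and hydrogen adding to one side over four centres.

What I want from this path is a height, a place for the transition state and an order for the bonds. Conventions to keep in mind: energies are given in electronic energy at B3LYP-D3(BJ)/def2-SVP in the gas phase, unless something else is named, and a barrier is counted from the complex of the two partners. Also, the bond orders are of Wiberg's kind, in the IAO basis and the charges are IAO charges.

Take a point on the climb and read the distances around B4, C2 and C3. 25% into the stretch of the path in which the bonds change, the electronic energy at B3LYP-D3(BJ)/def2-SVP in the gas phase stands at 27.0 kcal/mol above the complex of the two partners; C2-B4 is 2.06 Å long (bond order 0.28), C3-H4 is 2.15 Å long (0.02), B4-H4 is 1.21 Å long (0.89).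

Next, the top of the path. How high does it stand? In the calculation there is a barrier of 33.1 kcal/mol in electronic energy above the complex of the two partners at B3LYP-D3(BJ)/def2-SVP in the gas phase. Beside it stands a barrier of 33.5 kcal/mol in electronic energy above the complex of the two partners at ωB97M-V/def2-TZVP//B3LYP-D3(BJ)/def2-SVP in the gas phase.

Where on the way does the transition state lie? The transition state comes at 48% of the stretch of the path in which the bonds change. The three forming and breaking bonds have made 32% of their change in bond order at the transition state, on average: by that measure (under 40% early, over 60% late) it is early; where it lies on the way, in per cent of the stretch, is another measure. The path runs in one stage.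

Then the two new bonds, C2-B4 on the boron side and C3-H4 on the side of the migrating hydrogen. Do they change together or one after the other? Along the path C3-H4 lags behind C2-B4. Bond by bond, C2-B4 is half changed at 45% of the stretch of the path in which the bonds change, and C3-H4 is half changed at 62% of that stretch. Which of the two has come further at the transition state? At the transition state, C3-H4 is less advanced than C2-B4. And how does C2-B4 stand against the bond that has to break, B4-H4? C2-B4 is further along than B4-H4 at the transition state.

Now to H4 and its two neighbours, B4 and C3, with C2-B4 alongside them. 99% into the stretch of the path in which the bonds change, the electronic energy at B3LYP-D3(BJ)/def2-SVP in the gas phase stands at 13.1 kcal/mol below the complex of the two partners; C2-B4 is 1.54 Å long (bond order 0.93), C3-H4 is 1.11 Å long (0.91), B4-H4 is 2.06 Å long (0.04). Careful: the point at 99% of that stretch is not the path's end: its energy stands 32.8 kcal/mol above the minimum at the product end of the path. The step has a reaction energy in electronic energy between the minima at the two ends of the path at B3LYP-D3(BJ)/def2-SVP in the gas phase that comes to -45.9 kcal/mol.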